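`Fc1cccc([C@@H:9]2[CH2:10][C@@H:3]3[CH:2]=[CH:4][C@H:6]2[CH:11]=[CH:7]3)c1`

Two bonds have to break and none has to form: C3-C10 and C6-C9, in the reaction `Fc1cccc([C@@H:9]2[CH2:10][C@@H:3]3[CH:2]=[CH:4][C@H:6]2[CH:11]=[CH:7]3)c1>>Fc1cccc([CH:9]=[CH2:10])c1.[cH:3]1[cH:2][cH:4][cH:6][cH:11][cH:7]1`. As drawn, from left to right, this step is a retro-Diels-Alder loss of an alkene from a bicyclooctadiene to an arene. The reactant is a neutral bicyclic diene with a single aryl substituent. Its bridgehead carbons are C3 and C6, each bearing one hydrogen, and three bridges link them. The first bridge runs from C3 through C2 and C4 to C6, with C2-C4 drawn as a double bond. The second runs from C3 through C7 and C11 to C6, with C11-C7 drawn as a double bond. The third is the saturated bridge, in which C10 is attached to C3 and C9 to C6. C10 is a methylene carbon. C9 bears one hydrogen and a meta-fluorophenyl group, and it is the one substituted carbon of the bicyclic frame. C3, C6 and C9 are drawn as stereocentres, and neither product has a stereocentre. Two molecules result. The saturated bridge leaves as a vinylarene: C9-C10 rises to a double bond, C9 bears the hydrogen and the aryl group, and C10 is a terminal methylene carbon. The atoms C3, C2, C4, C6, C11 and C7 form a benzene ring in which each carbon bears one hydrogen. On geometries from B3LYP-D3(BJ)/def2-SVP throughout: electronic energies in the gas phase, with barriers from the reactant at its lowest located minimum. Between B3LYP-D3(BJ)/def2-SVP and B3LYP-D3(BJ)/def2-TZVP this step's barrier moves by -2.3 kcal/mol: from 23.6 kcal/mol to 21.3 kcal/mol. Over 124 steps of the class, computed alike, that change has a median of -2.5 kcal/mol; its middle eight tenths run from -2.8 kcal/mol to -2.2 kcal/mol: this step lies inside that span. What carries over to a next step computed alike is the barrier at B3LYP-D3(BJ)/def2-SVP plus the class's median, with an allowance of 0.3 kcal/mol, as an estimate of the barrier at B3LYP-D3(BJ)/def2-TZVP: in the class itself that held for eight of ten or more of the steps. Taken as it is, this step's barrier at B3LYP-D3(BJ)/def2-SVP misses the one at B3LYP-D3(BJ)/def2-TZVP by 2.3 kcal/mol; the sum with the median, 21.1 kcal/mol, is 0.2 kcal/mol off, within the allowance. The 124 steps counted include this step. On the same geometries the more reliable ωB97M-V/def2-TZVP gives this step a barrier of 31.8 kcal/mol.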